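Which bonds change in the step `C[Si](C)(C)C[C:9]1=[CH:2][C@H:7](C)[N:8]=[N:1][CH2:3]1>>C[Si](C)(C)C[C:9](/[CH:2]=[CH:7]/C)=[CH2:3].[N:1]#[N:8]`, and how high is its barrier?

The reactant is a six-membered ring of four carbons and two nitrogens, and its groups can be read off atom by atom. C9 bears the trimethylsilylmethyl group, and a double bond joins C9 to C2, which carries one hydrogen. C7 stands next to C2 and bears a methyl group and one hydrogen; it is the one stereocentre of the molecule. C3, on the other side of C9, is a methylene group. The two nitrogens lie between these saturated carbons: N8 is bonded to C7, N1 is bonded to C3, and a double bond joins N1 to N8. Each nitrogen thus has one ring carbon as its neighbour, and the methyl group and the silicon-bearing group stand on the carbon side of the ring.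

The right-hand side holds two fragments, the diene `[CH2:3]=[C:9](/[CH:2]=[CH:7]/C)C[Si](C)(C)C` and the nitrogen molecule `[N:1]#[N:8]`. Both carbon-nitrogen bonds of the ring have gone: C7-N8 breaks and C3-N1 breaks. The two nitrogens leave as one unit, and N1-N8 rises to a triple bond. The four carbons stay joined as an open chain running C3, C9, C2, C7. In that chain, C9-C3 rises to a double bond, C7-C2 rises to a double bond, and C2-C9 drops to a single bond. C3 becomes the methylene end of the diene, and C7 becomes the carbon that bears the methyl group. The double bond at C7 is drawn trans, and the stereocentre of the reactant has no counterpart in the product. So each of the six ring bonds changes: two are lost and four change their order. The trimethylsilylmethyl group and the methyl group come through intact, as substituents on the chain.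

No structure was relaxed in a solvent: each number there rests on single points at the gas-phase geometries and is set against the gas phase; energies are electronic, at B3LYP-D3(BJ)/def2-SVP, the barrier counted from the minimum at the reactant end of the path; 0.5 kcal/mol or less counts as about the same.

For this ring the calculation finds a barrier of 9.4 kcal/mol in the gas phase.

For acetonitrile, the conductor-like model raises the barrier by 1.8 kcal/mol; SMD raises it by 2.2 kcal/mol.

For toluene, the conductor-like model raises the barrier by 1.0 kcal/mol; SMD raises it by 1.1 kcal/mol.

Acetonitrile leaves the barrier 0.8 kcal/mol above where toluene leaves it, both in the conductor-like model.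

Charges are IAO charges.

The labelled atoms are the six ring atoms as drawn, C9, C2, C7, N8, N1 and C3: at them C7-N8 and C3-N1 break, C7-C2, C9-C3 and N1-N8 gain bond order, and C2-C9 drops to a single bond.

At the transition state the labelled atoms bear about as much charge, signs aside, as at the reactant end of the path.

Of every 100 steps computed alike whose labelled atoms bear about as much charge, signs aside, at the transition state, acetonitrile in the conductor-like model lowers the barrier in 46, leaves it about the same in 36 and raises it in 18: this step is one of the 18 with the higher barrier; in SMD acetonitrile raises this step's barrier.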